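Student: How high is the barrier for the step `[N:5]([C@@H](CO)c1occc1)(CCC[CH2:2][Br:1])Cc1ccc(-c2sccn2)cc1>>c1([C@H](CO)[N+:5]2(Cc3ccc(cc3)-c3sccn3)[CH2:2]CCC2)occc1.[Br-:1]`, and how long are the two changing bonds at its transition state?

Tutor: Let us begin with what the forecaster had in front of it before any calculation. It could see the structures, the bonds that change, the level and the medium; it could see no number from the calculation. This is a cyclisation in which an amine displaces bromide from its own chain. Read the drawing with me. In the reactant, N5 bears a chain of four carbons that ends in C2, and Br1 sits on C2. N5 also carries a benzyl group and a branched carbon with a furan ring and a hydroxymethyl group. Between the reactant and the products, N5-C2 forms and C2-Br1 breaks. The product cation holds a five-membered ring around a positive nitrogen, and bromide appears as an anion.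

From these structures the forecaster reasoned that turning a neutral molecule into separated charges in the gas phase should be costly. It thought the transition state should carry substantial ionic character. It expected several things to lower the cost: an easy five-membered ring closure, a primary carbon at C2 and bromide as a good leaving group. The forecaster judged the nitrogen fairly nucleophilic. The forecaster thought the hydroxyl group the most important neighbour, since it could turn toward the departing bromide at the transition state. The forecaster weighed these helps against the charge separation and named a barrier. For the geometry, the forecaster reasoned that charge separation in the gas phase should stretch the carbon-bromine bond strongly, while the ring constraint should keep the forming N5-C2 bond fairly short.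

Now to the calculation. Gas-phase electronic energy is meant, counted from the minimum on the reactant side. Coordinates and energies come from OrbMol v2, which is a neural network potential. The step as drawn comes with a reaction energy of 4.0 kcal/mol between the minima at either end, with the products together as an ion pair. For the climb itself, the calculation yields a barrier that comes to 28.6 kcal/mol. The blind forecast of 24.0 kcal/mol for the barrier was 4.6 kcal/mol too low. The barrier belongs to one initial conformer.

Next come the two bonds. The Wiberg bond orders come from GFN2-xTB. The saddle point has a bond order of 0.34 for N5-C2 at the saddle beside a bond order of 0.53 for C2-Br1.

Take the bond to bromine. The reactant shows a C2-Br1 distance of 1.95 Å at the reactant end, and the saddle point shows C2-Br1 at 2.53 Å at the saddle point. The guess of 2.60 Å for C2-Br1 lay 0.07 Å too long.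

Turn then to the new ring bond. The product has an N5-C2 distance of 1.52 Å in the path's last minimum, and the saddle point has N5-C2 at 2.02 Å in the transition structure. The guess of 2.05 Å for N5-C2 came out 0.03 Å too long. The potential approximates ωB97M-V with def2-TZVPD. The reaction energy is uphill only because nothing solvates the ions in the gas phase: in a polar solvent such a ring closure runs downhill, to the ammonium salt.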